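`CO/[CH:2]=[CH:8]/[CH:3]=[CH2:9].C=C[CH:4]=[O:1]`

Ring of the reacting atoms at the saddle point: six members, O1, C4, C2, C8, C3, C9, and the shape is exo. The whole step is `CO/[CH:2]=[CH:8]/[CH:3]=[CH2:9].C=C[CH:4]=[O:1]>>C=C[C@H:4]1[C@H:2](OC)[CH:8]=[CH:3][CH2:9][O:1]1`.

Partners as drawn. The diene `CO/[CH:2]=[CH:8]/[CH:3]=[CH2:9]` has a methoxy group on C2 and a plain methylene end at C9. The other partner is `C=C[CH:4]=[O:1]`, and it reacts through its carbonyl group, C4 and O1; its vinyl group stays untouched and ends up as a substituent on C4 in the product `C=C[C@H:4]1[C@H:2](OC)[CH:8]=[CH:3][CH2:9][O:1]1`.

Bookkeeping of bonds. C2-C4 forms and C9-O1 forms. Inside the diene, C2-C8 drops to a single bond, C3-C9 drops to a single bond, and C8-C3 rises to a double bond. C4-O1 drops to a single bond. So the product is a six-membered ring holding one oxygen and one double bond, with the methoxy and vinyl groups on neighbouring ring carbons.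

Geometry note to self: the saddle point and the minima on both sides were optimised at B3LYP-D3(BJ)/def2-SVP in the gas phase. Every other level below is a single point on those structures.

Convention before any energy: unless something else is named, an energy here is an electronic energy at B3LYP-D3(BJ)/def2-SVP in the gas phase, and a barrier is counted from the separated molecules.

Questions I want answered. How high is the barrier at the geometry's own level? What do the two other levels give for the same saddle point? How far does each sit from the geometry's own level, and in which direction?

Barriers, level by level: with the saddle point and the minima on both sides kept as optimised at B3LYP-D3(BJ)/def2-SVP, the barrier in electronic energy above the separated molecules in the gas phase comes to 25.7 kcal/mol at B3LYP-D3(BJ)/def2-SVP, 27.0 kcal/mol at M06-2X/6-31G(d) and 23.6 kcal/mol at PBE0-D3(BJ)/def2-SVP.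

Reaction energies next, same order of levels. At the geometry's own level the calculation finds a -14.9 kcal/mol reaction energy in electronic energy between the separate, relaxed molecules of the two sides at B3LYP-D3(BJ)/def2-SVP in the gas phase. The first single point comes out as a -22.6 kcal/mol reaction energy in electronic energy between the separate, relaxed molecules of the two sides at M06-2X/6-31G(d)//B3LYP-D3(BJ)/def2-SVP in the gas phase. The second single point has a -23.0 kcal/mol reaction energy in electronic energy between the separate, relaxed molecules of the two sides at PBE0-D3(BJ)/def2-SVP//B3LYP-D3(BJ)/def2-SVP in the gas phase.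

Now the shifts of the barrier against the geometry's own level. For the first of the two, going from B3LYP-D3(BJ)/def2-SVP to M06-2X/6-31G(d)//B3LYP-D3(BJ)/def2-SVP, in electronic energy in the gas phase, raises the barrier, counted from the separated molecules, by 1.3 kcal/mol. For the second, going from B3LYP-D3(BJ)/def2-SVP to PBE0-D3(BJ)/def2-SVP//B3LYP-D3(BJ)/def2-SVP, in electronic energy in the gas phase, lowers the barrier, counted from the separated molecules, by 2.1 kcal/mol.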